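Look at the drawing with me: `CCOC[C:9]#[CH:7].C1CO[BH:5]O1>>CCOC[C:9](=[CH2:7])[B:5]1OCCO1`. What sits on the reacting atoms? C7 carries a hydrogen and nothing else besides its triple bond to C9. C9 carries a methylene group, and that group leads through an oxygen to an ethyl group. In the second molecule, B5 carries H5 and two oxygens. Those oxygens are linked by a pair of methylene groups, and the ring counts five atoms.

The step drawn here, read from left to right, is a hydroboration of an alkyne by a free monomeric borane, boron and hydrogen adding to one side over four centres. Partner A is `[CH:7]#[C:9]COCC`, which bears C7 and C9, and partner B is `[BH:5]1OCCO1`, which bears B5 and H5.

What has to change? Two bonds form, C9-B5 and C7-H5, and B5-H5 breaks, while C9-C7 drops to a double bond. That leaves you with some open questions. Do the two new bonds grow at one pace? Which partner gives up electrons? What does it cost to bend each partner into shape?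

Start with the transition state. How long are the three bonds there? The optimised structure has 1.75 Å for C9-B5 and 1.66 Å for C7-H5 and 1.28 Å for B5-H5 at the transition state. For comparison, take the ends of the path: the product has C9-B5 measuring 1.55 Å at the product end of the path and C7-H5 measuring 1.09 Å, and the reactant side has B5-H5 measuring 1.20 Å at the reactant end of the path.

How far has each bond come? Here bond orders are Wiberg bond orders in the IAO basis and charges are IAO charges, at B3LYP-D3(BJ)/def2-SVP. At the transition state, C9-B5 is further along than C7-H5, because the bond order of C7-H5 at the transition state, 0.19, is smaller than that of C9-B5, 0.53. In numbers, C9-B5 has covered 53% of the way to its product bond order at the transition state, and C7-H5 has covered 20% of the way to its product bond order. For the bond that breaks, B5-H5 has covered 33% of the way to its product bond order.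

Where does that put the saddle point? The three forming and breaking bonds have made 35% of their change in bond order on average, and the saddle point is early. As for the shape of the path, the path runs in one stage. What motion carries the system across? The saddle point has a single imaginary frequency of 651i cm-1, and C7-H5 makes up 81% of the stretching of the three forming and breaking bonds in the imaginary mode.

And the electrons? Partner A has given up 0.20 e of charge at the transition state, and partner B has taken up 0.20 e of charge at the transition state.

Now you can ask about energy. From here on, unless the sentence names something else, read every energy as electronic energy with zero-point energy at ωB97M-V/def2-TZVP on geometries from B3LYP-D3(BJ)/def2-SVP in the gas phase and every barrier as measured from the separated molecules. How high is the climb? The calculation gives a barrier of 34.1 kcal/mol above the separated molecules, in electronic energy with zero-point energy at ωB97M-V/def2-TZVP//B3LYP-D3(BJ)/def2-SVP in the gas phase.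

What does the bending cost? In the calculation, the electronic distortion energy of partner B at B3LYP-D3(BJ)/def2-SVP in the gas phase, 28.3 kcal/mol, is larger than that of partner A, 8.4 kcal/mol. Set against the attraction between the partners, the 8.4 kcal/mol of electronic energy to distort partner A, the 28.3 kcal/mol of electronic energy to distort partner B and the electronic interaction energy of -6.2 kcal/mol between them add up to the barrier of 30.5 kcal/mol in electronic energy above the separated molecules at B3LYP-D3(BJ)/def2-SVP in the gas phase.

Where does the step end? You arrive at a reaction energy of -46.1 kcal/mol between the separate, relaxed molecules of the two sides, in electronic energy with zero-point energy at ωB97M-V/def2-TZVP//B3LYP-D3(BJ)/def2-SVP in the gas phase.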